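Two bonds have to be made in `[cH:5]1[cH:4][cH:8][n:3][n:9][cH:10]1.CN(C)C(=O)[C:6](C)=[CH2:11]>>CN(C)C(=O)[C@:6]1(C)[C@H:10]2[CH:5]=[CH:4][C@H:8]([N:3]=[N:9]2)[CH2:11]1`: C8-C11 and C10-C6, and no bond is drawn as breaking outright. The two molecules are pyridazine, `c1ccnnc1`, and an alkene that carries an amide, `C=C(C)C(=O)N(C)C`. The step drawn here, read from left to right, is a Diels-Alder reaction of an azine with an alkene.

Start with the ring. Pyridazine has six ring atoms, four carbons and two nitrogens, and the nitrogens N3 and N9 are bonded to each other. Going round from there, N3 is bonded to C8, C8 to C4, C4 to C5, C5 to C10, and C10 back to N9. C4, C5, C8 and C10 each carry one hydrogen, and the ring bears no other group. The carbons that react are C8 and C10, which stand across the ring from each other. Each has a ring nitrogen right beside it: N3 next to C8, N9 next to C10.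

The alkene is C11 and C6. C11 is a methylene end with two hydrogens. C6 is the substituted end: it carries a methyl group and the carbonyl carbon of a dimethylamide group, so it has no hydrogen. C8 takes the methylene end, and C10 takes the substituted end.

Now the bookkeeping. Each of C8-N3, N9-C10, C4-C8 and C5-C10 drops to a single bond. C5-C4 rises to a double bond, and N3-N9 rises to a double bond. On the alkene side, C11-C6 drops to a single bond.

The product, `CN(C)C(=O)[C@@:6]1(C)[CH2:11][C@@H:8]2[CH:4]=[CH:5][C@H:10]1[N:9]=[N:3]2`, is a bicycle. C8 and C10 are its two bridgeheads, joined by three bridges of two atoms each: C4 and C5 with their double bond, N3 and N9 with theirs, and C11 and C6. The two nitrogens now form a nitrogen-nitrogen double bond held between the bridgeheads, each of which keeps its one hydrogen. C6 ends up with four carbon neighbours: C10, C11, the methyl carbon and the carbonyl carbon. C11 keeps its two hydrogens. The product is drawn with a defined configuration at C6, C8 and C10.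

Counted from the complex of the two partners, the energies are electronic, at B3LYP-D3(BJ)/def2-SVP in the gas phase; how far a bond has come is measured by the share made of its change in Wiberg bond order from end to end of the path. This step's barrier is 35.4 kcal/mol and its reaction energy +10.1 kcal/mol. At the saddle point C8-C11 measures 2.00 Å (bond order 0.51) and C10-C6 measures 2.21 Å (bond order 0.37). On the mean the two forming bonds have come 47% of their way at the saddle point; the 422 steps of its class computed alike show a median of 42%, eight of ten between 39% and 45%: this step lies over the upper end of that span. Halved at the median of their reaction energies, -5.7 kcal/mol, these steps show a median of 41% at the saddle points of the more downhill half and of 44% in the other half: in this class the bonds have come less far at the saddle points of the more downhill steps; this step is of the less downhill half. Three classes, computed alike and ordered by their median reaction energies, each with that median and, behind it, the median of how far the bonds have come at its saddle points: a Curtius rearrangement, 223 steps: -47.6 kcal/mol, 34%; a haloboration of an alkyne, boron and the halogen adding to one side over four centres, 35 steps: -12.2 kcal/mol, 41%; this step's class, 422 steps: -5.7 kcal/mol, 42%. On a next step of this step's class allow for 3 points to either side of the class's median: eight of ten or more of its steps lie within that; less far the more downhill that next step is. For steps of this kind the more reliable ωB97M-V/def2-TZVP puts the reaction energy about 6 kcal/mol lower than B3LYP-D3(BJ)/def2-SVP does, which would make it about +4 kcal/mol for this step. At ωB97M-V/def2-TZVP the median reaction energy for this step's class would be about -12 kcal/mol in place of -5.7 kcal/mol. At ωB97M-V/def2-TZVP the median reaction energy for the Curtius rearrangement would be about -56 kcal/mol in place of -47.6 kcal/mol.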